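Here is the step on the board today, class: `CC[C:3](=O)[O:7]/[CH:9]=[N:2]/CC(C)C>>CC[C:3](=O)[N:2](CC(C)C)[CH:9]=[O:7]`.

The forecaster reasoned that N2 and O7 were both attached to C9, and that the forming and breaking bonds must share a ring of N2, C3, O7 and C9 at the transition state.

The step drawn here, read from left to right, is a Mumm rearrangement.

Read the drawing with me. On the left, O7 joins C3 to C9, and C9 carries a double bond to N2. On the right, N2 holds C3, C9 and the isobutyl group, and C9 carries a double bond to O7. So N2-C3 forms and O7-C3 breaks, while C9-O7 rises to a double bond and C9-N2 drops to a single bond.

What price did the forecaster put on this? The forecaster reasoned that the lone pair on N2 would have to bend toward C3. It expected the carbonyl at C3 to pyramidalize while O7 was still partly bonded. The forecaster judged that the alkyl groups on C3 and N2 would change little. The forecaster reasoned that a concerted migration through this tight ring would pay all of these costs at once.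

And where would you look for C3 at the top of the climb? The forecaster expected C3 roughly midway between N2 and O7, and it judged the transition state central. It expected N2-C3 to be a little longer than O7-C3. The forecaster reasoned that bond formation to nitrogen would lag slightly in an exothermic step, and it expected the oxygen bond to have only begun to loosen.

Now you can turn to the calculation. Energies are given in enthalpy at ωB97M-V/def2-TZVP//B3LYP-D3(BJ)/def2-SVP in the gas phase and a barrier is counted from the minimum at the reactant end of the path, unless something else is named.

How high is the climb? The calculation gives an 18.9 kcal/mol barrier above the minimum at the reactant end of the path, in enthalpy at ωB97M-V/def2-TZVP//B3LYP-D3(BJ)/def2-SVP in the gas phase. The blind forecast of 30.0 kcal/mol for the barrier in enthalpy above the minimum at the reactant end of the path at ωB97M-V/def2-TZVP//B3LYP-D3(BJ)/def2-SVP in the gas phase turned out 11.1 kcal/mol too high.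

Take the oxygen side next. You have O7-C3 measuring 1.40 Å at the reactant end of the path, and the saddle point has O7-C3 measuring 1.79 Å at the transition state. The forecast of 1.85 Å for O7-C3 turned out 0.06 Å too long, which counts as a hit.

Where does the new bond finish? In the optimised product you find N2-C3 measuring 1.42 Å at the product end of the path. And at the saddle point? The structure there has N2-C3 measuring 1.94 Å at the transition state. The forecast of 1.92 Å for N2-C3 turned out 0.02 Å too short, which counts as a hit.

Distances are one measure, and bonding is another. The bond orders are of Wiberg's kind, in the IAO basis and the charges are IAO charges, at B3LYP-D3(BJ)/def2-SVP. The saddle point carries a bond order of 0.40 for N2-C3 at the transition state and a bond order of 0.46 for O7-C3. Around C9 you see a bond order of 1.32 for C9-O7 and a bond order of 1.60 for C9-N2.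

What about the charges? Compare a charge of -0.32 e on O7 at the reactant end of the path with a charge of -0.43 e on O7 at the transition state. For nitrogen, set a charge of -0.32 e on N2 at the reactant end of the path beside a charge of -0.29 e on N2 at the transition state. The acyl carbon has a charge of 0.53 e on C3 at the reactant end of the path and a charge of 0.50 e on C3 at the transition state.

How far along the way are the two bonds? N2-C3 has covered 37% of the way to its product bond order, and O7-C3 has covered 53% of the way to its product bond order. The two forming and breaking bonds have made 45% of their change in bond order on average.

So what kind of transition state do you have here? The blind forecast that the transition state would be central holds: this is a central transition state.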